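Note to self, the step to remember: `C[C-:2]([CH:5]=[CH2:8])[N+:1](c1cc(F)cc(F)c1)=[CH2:3]>>C[C:2]1=[CH:5][CH2:8][CH2:3][N:1]1c1cc(F)cc(F)c1`.

Start with the groups. N1 carries the formal positive charge and three substituents: the phenyl ring with its two fluorine atoms, C2, and the methylene end C3, joined to N1 by a double bond. C2, next door, carries the formal negative charge, a methyl group and the vinyl group, which runs C5 then C8, with C8 as a methylene end. The two atoms that have to meet, C3 and C8, are both methylene ends, each with two hydrogens and no other substituent. The aryl ring sits on N1, next to C3. The methyl group sits on C2, which is next to neither of those ends.

Now read the product against that. C3-C8 forms, and a ring of five atoms closes: N1, C2, C5, C8 and C3. N1-C3 drops to a single bond, C5-C8 drops to a single bond, and C2-C5 rises to a double bond. Both formal charges are gone in the product, and the methyl group and the aryl ring stay on C2 and N1.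

The step drawn here, read from left to right, is a 1,5-electrocyclisation of a C-vinyl azomethine ylide.

The saddle point and the minima on both sides come from optimisations at B3LYP-D3(BJ)/def2-SVP, and every other level in these notes is a single point on those structures. Open questions: how high is the barrier to closing C3-C8? What does each single point give for it? How far does each one differ from the level of the geometry? And how much energy comes out of the closure?

One convention for everything below: unless something else is named, barriers are counted from the reactant at its lowest located minimum and given in electronic energy, in the gas phase, at B3LYP-D3(BJ)/def2-SVP. Closing the ring on the optimised structures comes with a 10.4 kcal/mol barrier at B3LYP-D3(BJ)/def2-SVP in the gas phase, in electronic energy, above the reactant at its lowest located minimum. The first single point on the same saddle point and minima gives a 9.4 kcal/mol barrier at PBE0-D3(BJ)/def2-SVP//B3LYP-D3(BJ)/def2-SVP in the gas phase, in electronic energy, above the reactant at its lowest located minimum. Changing functional and keeping the basis set, the second single point gives a 9.2 kcal/mol barrier at ωB97X-D/def2-SVP//B3LYP-D3(BJ)/def2-SVP in the gas phase, in electronic energy, above the reactant at its lowest located minimum. The third keeps that functional and changes the basis set, and it gives a 10.2 kcal/mol barrier at ωB97X-D/def2-TZVP//B3LYP-D3(BJ)/def2-SVP in the gas phase, in electronic energy, above the reactant at its lowest located minimum.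

Now the far end of the path, the closed ring. The optimised minima come with a reaction energy of -43.7 kcal/mol at B3LYP-D3(BJ)/def2-SVP in the gas phase, in electronic energy, between the reactant and the product, each at its lowest located minimum. The first single point gives a reaction energy of -49.9 kcal/mol at PBE0-D3(BJ)/def2-SVP//B3LYP-D3(BJ)/def2-SVP in the gas phase, in electronic energy, between the reactant and the product, each at its lowest located minimum. The second gives a reaction energy of -52.4 kcal/mol at ωB97X-D/def2-SVP//B3LYP-D3(BJ)/def2-SVP in the gas phase, in electronic energy, between the reactant and the product, each at its lowest located minimum. The third gives a reaction energy of -49.0 kcal/mol at ωB97X-D/def2-TZVP//B3LYP-D3(BJ)/def2-SVP in the gas phase, in electronic energy, between the reactant and the product, each at its lowest located minimum.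

Back to the barrier for the differences, taken in the same order of levels. Set against B3LYP-D3(BJ)/def2-SVP, PBE0-D3(BJ)/def2-SVP//B3LYP-D3(BJ)/def2-SVP moves the barrier, counted from the reactant at its lowest located minimum, by 1.0 kcal/mol: the two values count as about the same; both barriers are in electronic energy in the gas phase. For the second single point, set against B3LYP-D3(BJ)/def2-SVP, ωB97X-D/def2-SVP//B3LYP-D3(BJ)/def2-SVP lowers the barrier, counted from the reactant at its lowest located minimum, by 1.2 kcal/mol; both barriers are in electronic energy in the gas phase. And for the third, with the other basis set, set against B3LYP-D3(BJ)/def2-SVP, ωB97X-D/def2-TZVP//B3LYP-D3(BJ)/def2-SVP moves the barrier, counted from the reactant at its lowest located minimum, by 0.2 kcal/mol: the two values count as about the same; both barriers are in electronic energy in the gas phase.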